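`Fc1ccc([N:8]=[N+:7]=[N-:5])cc1.CC[C:6]#[CH:4]`

Student: What has to happen for this azide and this alkyne to become one ring?

Tutor: Two bonds have to be made, N8-C6 and N5-C4, in the reaction drawn as `Fc1ccc([N:8]=[N+:7]=[N-:5])cc1.CC[C:6]#[CH:4]>>CC[c:6]1[n:8](-c2ccc(F)cc2)[n:7][n:5][cH:4]1`. No bond is drawn as breaking. Let us take the two molecules one at a time. In `Fc1ccc([N:8]=[N+:7]=[N-:5])cc1` the azide chain runs N8, N7, N5. N8 carries the aromatic ring, which has its fluorine in the para position to N8. N7 bears the formal plus charge, and N5, at the open end of the chain, bears the formal minus charge. In `CC[C:6]#[CH:4]` C6 and C4 are the two carbons of the triple bond: C6 carries the ethyl group and C4 carries the hydrogen.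

Now read the new links off the drawing. Each new bond joins an end of the azide chain to an end of the triple bond: N8, the nitrogen with the aryl group, joins C6, the carbon with the ethyl group, and N5 joins C4. In the product `CC[c:6]1[n:8](-c2ccc(F)cc2)[n:7][n:5][cH:4]1` a five-membered ring runs C6, N8, N7, N5, C4 and closes on C6. That ring holds three nitrogens and two carbons. N8-N7, N7-N5 and C6-C4 are links of that ring. The aryl group on N8 and the ethyl group on C6 stand on neighbouring ring atoms, and the hydrogen stays on C4.

The step drawn here, read from left to right, is a 1,3-dipolar cycloaddition of an azide to an alkyne. The path has a single stage.

Now for the path itself. For the numbers ahead, unless something else is named, barriers are counted from the complex of the two partners and given in electronic energy, in the gas phase, at B3LYP-D3(BJ)/def2-SVP. Throughout, bond orders are Wiberg bond orders in the IAO basis. Look at the gaps between N8 and C6 and between N5 and C4. 1% into the stretch of the path in which the bonds change, the electronic energy at B3LYP-D3(BJ)/def2-SVP in the gas phase stands at 13.0 kcal/mol above the complex of the two partners; N8-C6 is 2.52 Å long (bond order 0.06), N5-C4 is 2.48 Å long (0.07).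

Where does the transition state lie? 29% of the stretch of the path in which the bonds change lies before the transition state. Judged by how far the bond changes have come at the transition state, 22% on average (under 40% early, over 60% late), the transition state is early; the per cent of the stretch says where it lies on the way, which is another measure.

How high does the transition state stand? The climb to it comes out as a 19.9 kcal/mol barrier above the complex of the two partners, in electronic energy at B3LYP-D3(BJ)/def2-SVP in the gas phase. Beside it stands a 24.5 kcal/mol barrier above the complex of the two partners, in electronic energy at ωB97M-V/def2-TZVP//B3LYP-D3(BJ)/def2-SVP in the gas phase.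

How long are N8-C6 and N5-C4 at the transition state, and what bond orders do they carry? 29% into the stretch of the path in which the bonds change, the electronic energy at B3LYP-D3(BJ)/def2-SVP in the gas phase stands at 19.9 kcal/mol above the complex of the two partners; N8-C6 is 2.28 Å long (bond order 0.24), N5-C4 is 2.09 Å long (0.34).

From the point at 29% of that stretch the energy has 83.9 kcal/mol yet to fall to the minimum at the product end of the path. The calculation finds a -64.0 kcal/mol reaction energy between the minima at the two ends of the path, in electronic energy at B3LYP-D3(BJ)/def2-SVP in the gas phase.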